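The bonds to be made and broken are read off the drawn reaction, `C=C[N:8]=[N+:3]=[N-:6].COC[C:7]1=[CH:9]CCC1>>C=C[N:8]1[N:3]=[N:6][C@@:7]2(COC)CCC[C@@H:9]12`. N8-C9 and N6-C7 are the two new bonds. The drawing shows no bond that breaks outright: C9-C7 drops to a single bond, and N8-N3 drops to a single bond.

Which atoms are these? N8 is the azide nitrogen that carries the vinyl group, N3 is the middle nitrogen and N6 is the terminal one. C7 is the ring carbon that carries the methoxymethyl group, and C9, its neighbour across the double bond, carries one hydrogen. N8 binds C9 and N6 binds C7, so the three nitrogens and the two carbons close a new ring. The step drawn here, read from left to right, is a 1,3-dipolar cycloaddition of an azide to an alkene.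

Where was the geometry found? The saddle point and the minima on both sides were optimised at B3LYP-D3(BJ)/def2-SVP, and at that saddle point the reacting atoms N8, N3, N6, C7 and C9 form a ring of five atoms. Every other level here is a single point on those geometries. What does going to each of them do to the barrier? How high is the barrier at each? And what becomes of the reaction energy?

Unless the sentence names something else, read every energy as electronic energy at B3LYP-D3(BJ)/def2-SVP in the gas phase and every barrier as measured from the separated molecules.

Begin with the dispersion term. At B3LYP-D3(BJ)/def2-SVP, in electronic energy, the D3(BJ) dispersion term lowers the barrier, counted from the separated molecules, by 8.7 kcal/mol.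

What does a change of basis set do, with the functional kept? The level to ask is B3LYP-D3(BJ)/def2-TZVP. With B3LYP-D3(BJ)/def2-SVP as the reference, B3LYP-D3(BJ)/def2-TZVP//B3LYP-D3(BJ)/def2-SVP gives a barrier, counted from the separated molecules, that is 4.3 kcal/mol higher, in electronic energy in the gas phase.

And a change of functional on that basis set? Here the name is PBE0-D3(BJ)/def2-TZVP. With B3LYP-D3(BJ)/def2-SVP as the reference, PBE0-D3(BJ)/def2-TZVP//B3LYP-D3(BJ)/def2-SVP gives a barrier, counted from the separated molecules, that is 4.1 kcal/mol higher, in electronic energy in the gas phase.

One level remains on the same basis set, ωB97X-D/def2-TZVP. With B3LYP-D3(BJ)/def2-SVP as the reference, ωB97X-D/def2-TZVP//B3LYP-D3(BJ)/def2-SVP gives a barrier, counted from the separated molecules, that is 9.0 kcal/mol higher, in electronic energy in the gas phase.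

With the shifts settled, how high is the barrier itself, in the same order and with the geometry's own level at the head? The barrier in electronic energy above the separated molecules in the gas phase, always with the saddle point and the minima on both sides as optimised at B3LYP-D3(BJ)/def2-SVP, comes to 11.1 kcal/mol at B3LYP-D3(BJ)/def2-SVP, 19.8 kcal/mol at B3LYP/def2-SVP, 15.4 kcal/mol at B3LYP-D3(BJ)/def2-TZVP, 15.2 kcal/mol at PBE0-D3(BJ)/def2-TZVP and 20.1 kcal/mol at ωB97X-D/def2-TZVP.

How much energy separates the product `C=CN1N=N[C@@]2(COC)CCC[C@@H]12` from its two reactants, level by level? The geometry's own level has a reaction energy that comes to -36.8 kcal/mol in electronic energy between the separate, relaxed molecules of the two sides at B3LYP-D3(BJ)/def2-SVP in the gas phase. Next in the same order stands a reaction energy that comes to -28.8 kcal/mol in electronic energy between the separate, relaxed molecules of the two sides at B3LYP/def2-SVP//B3LYP-D3(BJ)/def2-SVP in the gas phase. Then comes a reaction energy that comes to -29.5 kcal/mol in electronic energy between the separate, relaxed molecules of the two sides at B3LYP-D3(BJ)/def2-TZVP//B3LYP-D3(BJ)/def2-SVP in the gas phase. Behind it the calculation has a reaction energy that comes to -38.5 kcal/mol in electronic energy between the separate, relaxed molecules of the two sides at PBE0-D3(BJ)/def2-TZVP//B3LYP-D3(BJ)/def2-SVP in the gas phase. The list closes with a reaction energy that comes to -36.2 kcal/mol in electronic energy between the separate, relaxed molecules of the two sides at ωB97X-D/def2-TZVP//B3LYP-D3(BJ)/def2-SVP in the gas phase.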